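Which bonds change, and between which labelled atoms, in the reaction `C[Si](C)(C)[CH:4]=[N+:7]=[N-:1].C/[CH:5]=[CH:6]/C=O>>C[Si](C)(C)[C@H:4]1[N:7]=[N:1][C@@H:6](C=O)[C@@H:5]1C`?

The ring of atoms in which the bonds change has five members at the saddle point: C4, N7, N1, C6 and C5. As drawn, from left to right, this step is a 1,3-dipolar cycloaddition of a diazo compound to an alkene.

The diazo compound `C[Si](C)(C)[CH:4]=[N+:7]=[N-:1]` holds a chain of three reacting atoms, C4, N7 and N1. C4 carries one hydrogen and a trimethylsilyl group, and it is drawn with a double bond to N7. N7 is the middle atom and has a formal positive charge. N1 is the end atom, has a formal negative charge and is drawn with a double bond to N7. The alkene `C/[CH:5]=[CH:6]/C=O` is an aldehyde with a chain of four carbons. Its double bond joins C5 and C6 and is drawn trans. C5 carries a methyl group and one hydrogen, and C6 carries the aldehyde group and one hydrogen.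

Two bonds form. C4-C5 joins the silyl-bearing carbon to the methyl-bearing alkene carbon, and N1-C6 joins the end nitrogen to the carbon that carries the aldehyde group. C4-N7 drops to a single bond, and C5-C6 drops to a single bond. N7-N1 is drawn as a double bond in the diazo compound and in the product.

The product `C[C@H:5]1[C@H:6](C=O)[N:1]=[N:7][C@@H:4]1[Si](C)(C)C` is a neutral ring of three carbons and two nitrogens. In it, C4 bears the silyl group and a hydrogen, C5 the methyl group and a hydrogen, and C6 the aldehyde group and a hydrogen, and each of these three carbons is drawn as a stereocentre.

B3LYP-D3(BJ)/def2-SVP, gas phase, for energies, geometries and harmonic frequencies alike; in this class two molecules meet at the saddle point, and both barriers count from the separated molecules.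

The energy that vibrations keep at absolute zero, the zero-point energy, differs between starting point and saddle point: that difference is added.

A correction of +2.0 kcal/mol leads from 5.6 kcal/mol in electronic energy to 7.6 kcal/mol with zero-point energy.

Four in five of 641 counted reactions of the class show a correction from +1.2 kcal/mol to +2.0 kcal/mol, median +1.6 kcal/mol.

Among these reactions a correction of +1.6 kcal/mol brought the electronic barrier to the one with zero-point energy, within a margin of 0.4 kcal/mol, in at least four cases in five.

Here: 7.2 kcal/mol by the sum, 7.6 kcal/mol by the calculation: 0.4 kcal/mol apart, inside the margin.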